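`[H]/N=[C:1]([C:5](N)=O)/[C:2](N)=[CH:9]/N`

Question: how does the carbamoyl group travel from C1 to C9 in `[H]/N=[C:1]([C:5](N)=O)/[C:2](N)=[CH:9]/N`, how high is the barrier, and in which sequence do the bonds change?

Start from the drawn reactant. C1 is an imine carbon: it is doubly bonded to a nitrogen that carries one hydrogen, and it is singly bonded to C5 and to C2. C5 is the carbon of a primary amide, with its carbonyl oxygen and its amino group. C2 bears an amino group and is doubly bonded to C9, which carries one hydrogen and an amino group of its own. In the product `N=[C:1]=[C:2](N)[CH:9](N)[C:5](N)=O` the amide carbon sits on C9, which is now a saturated carbon, and C1 is doubly bonded both to its nitrogen and to C2. The bookkeeping is short. C5-C9 forms. C5-C1 breaks. C1-C2 rises to a double bond. C2-C9 drops to a single bond. The reacting atoms C1, C2, C9 and C5 make up a ring of four atoms at the transition state.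

What would one expect from the structures alone? The forecaster reasoned that the migrating carbon would have to keep partial bonding to both ends of the three-carbon unit. It reasoned that this geometry would force the old bond to stretch while the new one was still poorly made, so that breaking should run ahead of making. The forecaster thought that the amino groups and the carbonyl of the migrating group would ease the shift somewhat, and it expected a barrier set accordingly. The forecaster judged that a conjugated chain would be traded for a less conjugated product of greater energy, so the saddle point should lie toward the product side. The whole change was expected to pass in a single stage.

Now follow the path. Two conventions are needed beforehand: barriers are counted from the minimum at the reactant end of the path; unless something else is named they are given in electronic energy, in the gas phase, at B3LYP-D3(BJ)/def2-SVP; and the bond orders are of Wiberg's kind, in the IAO basis and the charges are IAO charges. At the reactant end of the stretch, look at the distance between the amide carbon and its destination, and at the bond that still ties it to the imine carbon: 1% into the stretch of the path in which the bonds change, the electronic energy at B3LYP-D3(BJ)/def2-SVP in the gas phase stands at 43.1 kcal/mol above the minimum at the reactant end of the path; C5-C9 is 2.41 Å long (bond order 0.06), C5-C1 is 1.54 Å long (0.90).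

Where does the summit stand? In the calculation, the transition state comes at 59% of the stretch of the path in which the bonds change. Its height comes out as a barrier of 77.8 kcal/mol in electronic energy above the minimum at the reactant end of the path at B3LYP-D3(BJ)/def2-SVP in the gas phase. A single-point energy on the same geometry yields a barrier of 73.3 kcal/mol in electronic energy above the minimum at the reactant end of the path at ωB97M-V/def2-TZVP//B3LYP-D3(BJ)/def2-SVP in the gas phase. On the height, the blind forecast of 40.0 kcal/mol for the barrier in electronic energy above the minimum at the reactant end of the path at B3LYP-D3(BJ)/def2-SVP in the gas phase was 37.8 kcal/mol too low. As to the place of the saddle point, the blind forecast that the transition state would be late does not hold: judged by how far the bond changes have come, the transition state is central.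

Which of the two bonds to the amide carbon moves ahead of the other? The midpoints of the two changes answer this: C5-C9 is half changed at 48% of the stretch of the path in which the bonds change, and C5-C1 is half changed at 71% of that stretch. The blind forecast that C5-C1 would change before C5-C9 along the path does not hold: along the path C5-C9 changes before C5-C1. Concerning the number of stages, the forecast that the path would run in one stage holds: along the path the bonds change in one stage.

What remains is the product end of the stretch, where the same two distances are to be inspected again: 99% into the stretch of the path in which the bonds change, the electronic energy at B3LYP-D3(BJ)/def2-SVP in the gas phase stands at 48.6 kcal/mol above the minimum at the reactant end of the path; C5-C9 is 1.55 Å long (bond order 0.90), C5-C1 is 2.27 Å long (0.09).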